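`CCCc1ccc(/[N:8]=[C:4](\C)[N:1]=[N+:5]=[N-:3])cc1`

I start with what is drawn. N8 carries a para-propylphenyl ring and is double-bonded to C4. C4 carries a methyl group and the azide chain, which runs N1, N5, N3. The reaction as drawn is `CCCc1ccc(/[N:8]=[C:4](\C)[N:1]=[N+:5]=[N-:3])cc1>>CCCc1ccc(-[n:8]2[c:4](C)[n:1][n:5][n:3]2)cc1`.

The step drawn here, read from left to right, is an azide-tetrazole ring closure.

The product has a five-membered ring of four nitrogens and one carbon. The one new bond is N8-N3.

What should this cost? The forecaster reasoned that the lone pair on N8 would add to N3. It expected the azide chain to need some swing and bending. It thought the main cost would be that bending and some lost conjugation between the imine and the azide. The forecaster expected the para-propylphenyl ring to make N8 slightly more nucleophilic and trim the barrier a little. The forecaster reasoned that giving up the azide for the new ring should pay. It expected the closure to run downhill, and it thought the weak new bond would keep the gain in check.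

Now I need numbers. For everything that comes next, the level is ωB97M-V/def2-TZVP//B3LYP-D3(BJ)/def2-SVP in the gas phase and the energies are given in electronic energy, unless something else is named; a barrier is counted from the minimum at the reactant end of the path.

I take the climb first. The calculation finds a 14.7 kcal/mol barrier in electronic energy above the minimum at the reactant end of the path at ωB97M-V/def2-TZVP//B3LYP-D3(BJ)/def2-SVP in the gas phase. The blind forecast of 19.0 kcal/mol for the barrier in electronic energy above the minimum at the reactant end of the path at ωB97M-V/def2-TZVP//B3LYP-D3(BJ)/def2-SVP in the gas phase was 4.3 kcal/mol too high.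

I move on from the bare energy, one kind at a time. Next comes a 14.2 kcal/mol barrier in electronic energy with zero-point energy above the minimum at the reactant end of the path at ωB97M-V/def2-TZVP//B3LYP-D3(BJ)/def2-SVP in the gas phase. Enthalpy is my following stop, and there I write down a 13.7 kcal/mol barrier in enthalpy above the minimum at the reactant end of the path at ωB97M-V/def2-TZVP//B3LYP-D3(BJ)/def2-SVP in the gas phase.

The quantity of activation I want next is the height of the saddle point once heat and entropy terms are both counted. The harmonic treatment gives a 14.9 kcal/mol barrier in free energy (harmonic, 1 atm) above the minimum at the reactant end of the path at ωB97M-V/def2-TZVP//B3LYP-D3(BJ)/def2-SVP in the gas phase. Treating the low modes after Grimme, I have a 14.7 kcal/mol barrier in free energy (low modes after Grimme, 1 atm) above the minimum at the reactant end of the path at ωB97M-V/def2-TZVP//B3LYP-D3(BJ)/def2-SVP in the gas phase.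

I change the standard state now. The harmonic route gives a 14.9 kcal/mol barrier in free energy (harmonic, 1 M) above the minimum at the reactant end of the path at ωB97M-V/def2-TZVP//B3LYP-D3(BJ)/def2-SVP in the gas phase. The Grimme route gives a 14.7 kcal/mol barrier in free energy (low modes after Grimme, 1 M) above the minimum at the reactant end of the path at ωB97M-V/def2-TZVP//B3LYP-D3(BJ)/def2-SVP in the gas phase.

Now I keep the geometries and change the method. With the saddle point and the minima on both sides kept as optimised at B3LYP-D3(BJ)/def2-SVP, the barrier in electronic energy above the minimum at the reactant end of the path in the gas phase comes to 13.9 kcal/mol at B3LYP-D3(BJ)/def2-SVP, 15.0 kcal/mol at ωB97X-D/6-311+G(d,p), 15.4 kcal/mol at ωB97X-D/def2-SVP and 14.7 kcal/mol at ωB97M-V/def2-TZVP. I check two of those shifts separately. Going from B3LYP-D3(BJ)/def2-SVP to ωB97X-D/6-311+G(d,p)//B3LYP-D3(BJ)/def2-SVP, in electronic energy in the gas phase, raises the barrier, counted from the minimum at the reactant end of the path, by 1.1 kcal/mol. Going from B3LYP-D3(BJ)/def2-SVP to ωB97X-D/def2-SVP//B3LYP-D3(BJ)/def2-SVP, in electronic energy in the gas phase, raises the barrier, counted from the minimum at the reactant end of the path, by 1.5 kcal/mol.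

Solvent comes last. I take one solvent with both continuum models. Going from the gas phase to a conductor-like polarizable continuum model of acetonitrile at B3LYP-D3(BJ)/def2-SVP, in electronic energy, moves the barrier, counted from the minimum at the reactant end of the path, by 0.7 kcal/mol, which counts as about the same. Going from the gas phase to the SMD (solvation model based on density) continuum model of acetonitrile at B3LYP-D3(BJ)/def2-SVP, in electronic energy, lowers the barrier, counted from the minimum at the reactant end of the path, by 1.3 kcal/mol. Then I take the second solvent, again with both models. Going from the gas phase to a conductor-like polarizable continuum model of toluene at B3LYP-D3(BJ)/def2-SVP, in electronic energy, moves the barrier, counted from the minimum at the reactant end of the path, by 0.3 kcal/mol, which counts as about the same. Going from the gas phase to the SMD (solvation model based on density) continuum model of toluene at B3LYP-D3(BJ)/def2-SVP, in electronic energy, moves the barrier, counted from the minimum at the reactant end of the path, by 1.0 kcal/mol, which counts as about the same.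

Where does the step lead? The closure shows a reaction energy of -12.4 kcal/mol in electronic energy between the minima at the two ends of the path at B3LYP-D3(BJ)/def2-SVP in the gas phase. It also shows a reaction energy of -18.8 kcal/mol in electronic energy between the minima at the two ends of the path at ωB97M-V/def2-TZVP//B3LYP-D3(BJ)/def2-SVP in the gas phase. The blind forecast of -12.0 kcal/mol for the reaction energy in electronic energy between the minima at the two ends of the path at ωB97M-V/def2-TZVP//B3LYP-D3(BJ)/def2-SVP in the gas phase was 6.8 kcal/mol too high.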